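`C[CH:1]=[N+:7]=[N-:4].COC[C:5]#[N:2]>>COC[C:5]1=[N:2][N:4]=[N:7][C@H:1]1C`

`C[CH:1]=[N+:7]=[N-:4].FC(F)(F)[C:5]#[N:2]>>C[C@H:1]1[N:7]=[N:4][N:2]=[C:5]1C(F)(F)F`

Each of the two reactions drawn here, read from left to right, is a 1,3-dipolar cycloaddition of a diazo compound to a cyano group.

The methoxymethyl member and the trifluoromethyl member share one partner, diazoethane, and one reacting unit in the other partner, a cyano group. In diazoethane, carbon C1 bears a methyl group and a hydrogen and is doubly bonded to the central nitrogen N7, which is doubly bonded to the terminal nitrogen N4. N7 carries the formal positive charge and N4 the formal negative charge. The cyano group consists of carbon C5 triply bonded to nitrogen N2. Two bonds form in each reaction: C1-C5 joins the two carbons, and N4-N2 joins the two terminal nitrogens. No bond is marked as breaking in the drawn reaction. C1-N7 drops to a single bond, and C5-N2 is a double bond in the product. The one change is the group on C5. The methoxymethyl member has a methylene carbon there, bonded to a methoxy oxygen, in methoxyacetonitrile; the trifluoromethyl member has a carbon bearing three fluorine atoms, in trifluoroacetonitrile. In each member this group is bonded directly to C5, an atom of the new bond C1-C5. Each product is a neutral five-membered ring of C1, C5, N2, N4 and N7, with double bonds at C5-N2 and N7-N4, the methyl group on C1 and the varied group on C5.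

The numbers compared are barriers at B3LYP-D3(BJ)/def2-SVP in the gas phase; the two barriers have the same kind of zero: the separated molecules; each structure is optimised at B3LYP-D3(BJ)/def2-SVP, and the harmonic frequencies are computed on it at the same level; gaps of 1.0 kcal/mol or less are left uncalled; 298.15 K and 1 atm, ideal gas, are the conditions of the free energies; at the saddle point the two molecules move as one: of two molecules' translation and rotation only one molecule's is left, and the free energy counts that loss where the electronic energy does not.

The methoxymethyl member comes to a barrier of 11.6 kcal/mol in electronic energy, the trifluoromethyl member to one of 4.7 kcal/mol: the trifluoromethyl member has the lower barrier, by 6.9 kcal/mol.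

In free energy one finds a barrier of 26.2 kcal/mol for the methoxymethyl member and of 18.4 kcal/mol for the trifluoromethyl member: the trifluoromethyl member has the lower barrier, by 7.8 kcal/mol.

From electronic energy to free energy the methoxymethyl member's barrier moves by +14.6 kcal/mol and the trifluoromethyl member's by +13.7 kcal/mol; with its sign, as the trifluoromethyl member's barrier less the methoxymethyl member's, the gap reads -6.9 kcal/mol and then -7.8 kcal/mol: a move of 0.9 kcal/mol.

With 32 pairs of 31 reactions of this class counted, the same change of the kind of energy moves a barrier by 13.7 kcal/mol in the median and a pair's gap by 0.7 kcal/mol, sizes without sign; eight of ten gaps move by 1.2 kcal/mol or less; counted over the 23 pairs whose gap is called in electronic energy: the same order in free energy in 17, the other order in none, too close to call in 6; this pair is one of those counted.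

For a further pair of this class, the gap in free energy is estimated as the gap in electronic energy, plus or minus 1.2 kcal/mol in eight cases of ten; against a gap's 0.7 kcal/mol, a barrier's own median move is 13.7 kcal/mol: twice as much or more; what is counted is what the change of the kind of energy does to a pair's gap, not the error of the harmonic treatment.

This pair's gap moves by 0.9 kcal/mol, within the allowance of 1.2 kcal/mol; and the order stands: the lower barrier is the trifluoromethyl member's in electronic energy and in free energy.

How often such an estimate holds was counted on some computed cases of the class; for further cases it may hold less often.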